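Read off as drawn, `COC(=O)[C:2]1=[C:10](C(OC)OC)[N:8](C)[C:3](=[O:9])[C:6]1=[O:1]>>COC(=O)[C:2](/[C:10](C(OC)OC)=[N:8]/C)=[C:6]=[O:1].[C-:3]#[O+:9]` places a methoxycarbonyl group on C2, a dimethoxymethyl group on C10 and a methyl group on N8, with O9 doubly bonded to C3 and O1 doubly bonded to C6. In the reactant `COC(=O)[C:2]1=[C:10](C(OC)OC)[N:8](C)[C:3](=[O:9])[C:6]1=[O:1]`, the atoms C2, C10, N8, C3 and C6 close a five-membered ring. C2 and C10 share the ring's carbon-carbon double bond. C3 and C6 are neighbouring carbonyl carbons: C3 is bonded to N8 and C6, and C6 is bonded to C3 and C2. The ester carbon stands directly on C2, and so it lies next to both C6 and C10. The acetal carbon of the dimethoxymethyl group, which bears two methoxy groups and a hydrogen, stands directly on C10, the ring carbon bonded to N8. The step drawn here, read from left to right, is a loss of carbon monoxide from a pyrrole-2,3-dione to an imidoylketene.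

Two bonds of the ring break, N8-C3 and C3-C6, and these are the two ring bonds at C3. C3 leaves with O9 as `[C-:3]#[O+:9]`, drawn with a triple bond between C3 and O9, a negative formal charge on C3 and a positive formal charge on O9. The ring is then open, and the chain of C6, C2, C10 and N8 remains in `COC(=O)[C:2](/[C:10](C(OC)OC)=[N:8]/C)=[C:6]=[O:1]`. Each end of that chain has given up its bond to C3, and the bonds along the chain are redrawn. N8-C10 rises to a double bond, and N8 keeps its methyl group. C2-C10 drops to a single bond. C6-C2 rises to a double bond, and C6, still drawn with its double bond to O1, is now the ketene carbon between C2 and O1. The methoxycarbonyl group stays on C2, which is now the substituted end of the ketene. The dimethoxymethyl group stays on C10, which is now the imine carbon and is bonded to C2 as well. No bond forms between atoms that were apart in the reactant, and the bonds within the three groups stay as they are drawn in the reactant.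

A bond's progress is the share made of its change in Wiberg bond order from end to end of the path; the energies, electronic, in the gas phase, at B3LYP-D3(BJ)/def2-SVP, count from the minimum at the reactant end of the path. 48.8 kcal/mol up to the saddle point, +38.6 kcal/mol from end to end of the path. The saddle point in numbers: N8-C3 2.13 Å (bond order 0.29) and C3-C6 2.29 Å (bond order 0.22). 74%: so far, on the mean, the two breaking bonds have come at the saddle point; over 49 steps of the class, computed alike, the median is 75%, and the middle eight tenths run from 71% to 78%: this step lies inside that span. Halved at the median of their reaction energies, +39.7 kcal/mol, these steps show a median of 73% at the saddle points of the less uphill half and of 75% in the other half: in this class the bonds have come less far at the saddle points of the less uphill steps; this step is of the less uphill half. Three classes computed alike, in the order of their median reaction energies, each with that median and with the median of how far the bonds have come at its saddle points: a retro-Diels-Alder loss of dinitrogen from the bicyclic adduct of an azine and an alkene, 196 steps: -35.2 kcal/mol, 39%; a 1,3-dipolar cycloaddition of a sulfine (a thiocarbonyl oxide) to an alkene, 299 steps: -30.6 kcal/mol, 37%; this step's class, 49 steps: +39.7 kcal/mol, 75%. A next step of this step's class has 4 points to allow for around the class's median: eight of ten or more of its steps keep within that; less far the less uphill that next step is. For steps of this kind the more reliable ωB97M-V/def2-TZVP puts the reaction energy about 9 kcal/mol lower than B3LYP-D3(BJ)/def2-SVP does, which would make it about +30 kcal/mol for this step. At ωB97M-V/def2-TZVP the median reaction energy for this step's class would be about +31 kcal/mol in place of +39.7 kcal/mol. At ωB97M-V/def2-TZVP the median reaction energy for the 1,3-dipolar cycloaddition of a sulfine to an alkene would be about -27 kcal/mol in place of -30.6 kcal/mol.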